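`FC(F)(F)c1ccc([C:1](/[CH:2]=[CH:9]\[CH3:4])=[O:5])cc1`

I start with what sits on the reacting atoms. C1 is a carbonyl carbon, double bonded to O5. It carries an aryl ring, and that ring bears a trifluoromethyl group para to C1. On its other side C1 holds C2. C2 is double bonded to C9. C9 carries the methyl carbon C4, and H4 is one of the hydrogens of that methyl group. The methyl group and the carbonyl group stand cis across the double bond between C2 and C9.

Here is the step as drawn: `FC(F)(F)c1ccc([C:1](/[CH:2]=[CH:9]\[CH3:4])=[O:5])cc1>>FC(F)(F)c1ccc(/[C:1](=[CH:2]/[CH:9]=[CH2:4])[OH:5])cc1`.

The step drawn here, read from left to right, is a [1,5] sigmatropic shift of hydrogen from a methyl group, cis to the carbonyl group, to the oxygen of an enone or enal, giving a dienol.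

Now I read the bonds. H4-O5 forms. H4-C4 breaks. C4-C9 rises to a double bond. C2-C1 rises to a double bond. C9-C2 drops to a single bond. C1-O5 drops to a single bond.

What would one expect from these structures? The forecaster mistook H4-C4 for a strong bond on an unactivated methyl group, though the methyl is in fact allylic, and reasoned that this bond would have to be largely broken before O5 took up H4. It expected H4-C4 to change before H4-O5. The forecaster judged that the transition state would be late, since the dienol should lie above the ketone in energy. The forecaster thought that an uncatalysed shift of this kind would have a high barrier. It expected one stage along the path, through a single transition state with no intermediate.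

Now the path. I need its terms. What follows is electronic energy at B3LYP-D3(BJ)/def2-SVP in the gas phase, with each barrier counted from the minimum at the reactant end of the path, wherever nothing else is named. By bond order is meant the Wiberg bond order in the IAO basis.

I look at H4, where it stands between C4 and O5. 7% into the stretch of the path in which the bonds change, the electronic energy at B3LYP-D3(BJ)/def2-SVP in the gas phase stands at 9.6 kcal/mol above the minimum at the reactant end of the path; H4-O5 is 1.78 Å long (bond order 0.06), H4-C4 is 1.10 Å long (0.87).

I commit to the next question. Where does the transition state lie? The transition state is reached at 43% of the stretch of the path in which the bonds change. The blind forecast that the transition state would be late does not hold: early or late is judged here by the bond orders: on average the two forming and breaking bonds have come 53% of their way at the transition state (early under 40%, late over 60%), which makes it central; the place on the way, in per cent of the stretch, is a second measure.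

Do H4-C4 and H4-O5 change together or one after the other? H4-C4 and H4-O5 are about equally far along at the transition state. For the carbon end, H4-C4 is half changed at 40% of the stretch of the path in which the bonds change. For the oxygen end, H4-O5 is half changed at 42% of that stretch. On the sequence, the blind forecast that H4-C4 would change before H4-O5 along the path stays open: the calculation does not settle it. As to the shape of the path, the forecast that the path would run in one stage holds: along the path the bonds change in one stage.

How high is the saddle? The calculation gives a 30.2 kcal/mol barrier at ωB97M-V/def2-TZVP//B3LYP-D3(BJ)/def2-SVP in the gas phase, in electronic energy, above the minimum at the reactant end of the path. Beside it stands a 27.1 kcal/mol barrier at B3LYP-D3(BJ)/def2-SVP in the gas phase, in electronic energy, above the minimum at the reactant end of the path. The blind forecast of 50.0 kcal/mol for the barrier in electronic energy above the minimum at the reactant end of the path at B3LYP-D3(BJ)/def2-SVP in the gas phase was 22.9 kcal/mol too high.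

I go on with H4 toward O5. The bond to watch now is H4-O5. 75% into the stretch of the path in which the bonds change, the electronic energy at B3LYP-D3(BJ)/def2-SVP in the gas phase stands at 16.7 kcal/mol above the minimum at the reactant end of the path; H4-O5 is 0.99 Å long (bond order 0.73), H4-C4 is 1.74 Å long (0.10).

At 75% of that stretch the path is not yet at its end: the energy there lies 7.2 kcal/mol above the minimum at the product end of the path. The step has a reaction energy of 9.5 kcal/mol at B3LYP-D3(BJ)/def2-SVP in the gas phase, in electronic energy, between the minima at the two ends of the path.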